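`O=C[C:9]([CH:7]=[CH2:3])=[CH2:6].Fc1ccc([CH:1]=[O:4])cc1`

Look first at what stays the same in both reactions. The aldehyde `[O:4]=[CH:1]c1ccc(F)cc1` is the partner each time, and its C1-O4 double bond meets the two ends of a diene, C3 and C6. Here is the reaction of the formyl member as drawn: `O=C[C:9]([CH:7]=[CH2:3])=[CH2:6].Fc1ccc([CH:1]=[O:4])cc1>>O=C[C:9]1=[CH:7][CH2:3][C@H:1](c2ccc(F)cc2)[O:4][CH2:6]1`. And here is the bromo member: `Br[C:9]([CH:7]=[CH2:3])=[CH2:6].Fc1ccc([CH:1]=[O:4])cc1>>Fc1ccc([C@H:1]2[CH2:3][CH:7]=[C:9](Br)[CH2:6][O:4]2)cc1`. In each, C3-C1 forms and C6-O4 forms, and a ring of six atoms closes. C1-O4 drops to a single bond, C3-C7 and C9-C6 drop to single bonds, and C7-C9 rises to a double bond.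

What differs between the two? Only the group on C9. Where does that atom stand? C9 gains no new bond of its own, and it sits next to C6, an atom that does. Two questions are open now: how high is each barrier, and how do the new bonds stand at each transition state?

You need a common footing for the energies: energies are given in electronic energy at ωB97M-V/def2-TZVP//B3LYP-D3(BJ)/def2-SVP in the gas phase and a barrier is counted from the separated molecules, unless something else is named. Going across the pair, from the bromo member to the formyl member the barrier in electronic energy above the separated molecules at ωB97M-V/def2-TZVP//B3LYP-D3(BJ)/def2-SVP in the gas phase goes down by 4.9 kcal/mol, from 26.9 kcal/mol to 22.0 kcal/mol.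

Now to the transition states; throughout, charges are IAO charges and bond orders are Wiberg bond orders in the IAO basis, at B3LYP-D3(BJ)/def2-SVP. The group stands beside C6. Take C6-O4, then: how long is it in each member? C6-O4 at the transition state of the bromo member, 1.93 Å, is longer than that bond at the transition state of the formyl member, 1.83 Å. And what of C3-C1, at the other end of the diene? C3-C1 at the transition state of the formyl member, 2.20 Å, is longer than that bond at the transition state of the bromo member, 2.10 Å. How evenly do the new bonds progress in the bromo member? At the transition state of the bromo member, C6-O4 and C3-C1 are about equally far along. Where along the path do these saddle points stand? The transition state is central in both members.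

What about the charge on C6, the atom beside the group? The formyl member shows C6 with a charge of -0.10 e at the transition state of the formyl member, and the bromo member shows C6 with a charge of -0.12 e at the transition state of the bromo member. As for the other reacting atoms, the two members are about the same in the charge on C3, the charge on C1 and the charge on O4, all at the transition state.

Where does each step end? The reaction energy in electronic energy between the separate, relaxed molecules of the two sides at ωB97M-V/def2-TZVP//B3LYP-D3(BJ)/def2-SVP in the gas phase for the bromo member, -24.5 kcal/mol, is higher than that for the formyl member, -27.3 kcal/mol.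

Does the C6-O4 distance at the transition state go along with the barrier in this pair?

In this pair the lower barrier in electronic energy above the separated molecules at ωB97M-V/def2-TZVP//B3LYP-D3(BJ)/def2-SVP in the gas phase goes with the shorter C6-O4 distance at the transition state.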